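Which bonds have to change in `C/[N:9]=[C:6](\C)[O:7][C:4](=O)c1ccc(Cl)cc1>>C[N:9]([C:6](C)=[O:7])[C:4](=O)c1ccc(Cl)cc1`, read from left to right?

As drawn, from left to right, this step is a Mumm rearrangement.

Two bonds are at stake: N9-C4, which forms, and O7-C4, which breaks. Take the reactant on the left, where C4, O7, C6 and N9 stand in a row. C4 is a carbonyl carbon. Besides its own carbonyl oxygen it carries a para-chlorophenyl ring, and its remaining bond goes to O7. O7 is a single-bonded link between C4 and C6. C6 carries a methyl group and is double-bonded to N9, and N9 carries a methyl group of its own. In the product on the right, N9-C4 is the new bond, and N9 bears three carbon atoms: its methyl carbon, C4 and C6. C6-O7 rises to a double bond, and O7 is now a carbonyl oxygen on C6. C6-N9 drops to a single bond. Both carbonyl carbons, C4 and C6, are now joined to N9.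

B3LYP-D3(BJ)/def2-SVP, gas phase, for energies, geometries and harmonic frequencies alike; in this class one molecule passes through the saddle point, and both barriers count from the reactant at its lowest located minimum. No vibration is ever at rest; what all of them keep at absolute zero is the zero-point energy, and its change enters the barrier. On this step a correction of -1.3 kcal/mol links the electronic barrier, 21.3 kcal/mol, to the barrier with zero-point energy, 20.0 kcal/mol. Counted over 155 of the class's steps, the correction has a median of -0.8 kcal/mol; the middle four fifths reach from -1.1 kcal/mol to -0.6 kcal/mol; the step told here lies under that range. Taking 0.8 kcal/mol off the electronic barrier of each of these steps gave the one with zero-point energy to within 0.3 kcal/mol in at least four cases in five: the margin to keep. Applied here the rule yields 20.5 kcal/mol, the calculation 20.0 kcal/mol; that leaves 0.5 kcal/mol, which is outside the margin.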